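I start with the drawing: `[CH2:8]=[CH:7][CH:2]=[CH2:9].c1cc(C[CH:1]=[O:6])ccn1>>c1cc(C[C@@H:1]2[CH2:8][CH:7]=[CH:2][CH2:9][O:6]2)ccn1`. O6 is the carbonyl oxygen on C1. C1 carries one hydrogen and a methylene group. That methylene group links C1 to a pyridine ring, at the carbon opposite the ring nitrogen. C8 and C9 are the bare methylene ends of the diene, and only hydrogens sit on the diene.

As drawn, from left to right, this step is a hetero-Diels-Alder reaction of a diene with a heterodienophile.

I commit to the bonds now. C8-C1 forms. C9-O6 forms. C1-O6 drops to a single bond. C8-C7 drops to a single bond, and C2-C9 drops to a single bond. C7-C2 rises to a double bond. The product is a six-membered ring that holds O6.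

How high is the climb? The forecaster reasoned that a plain alkyl aldehyde was a weak partner for an unactivated diene. It reasoned that no acid or metal was present to polarize the carbonyl. The pyridyl ring would do little to lower the barrier. The forecaster concluded that this climb would exceed that of an all-carbon case with an activated alkene.

What about the energy released? The forecaster reasoned that three pi bonds were traded for two sigma bonds and a new double bond. It thought the strong carbonyl pi bond would keep the release smaller than in an all-carbon cycloaddition.

Now I need real energies. Energies are given in electronic energy at ωB97M-V/def2-TZVP//B3LYP-D3(BJ)/def2-SVP in the gas phase and a barrier is counted from the separated molecules, unless something else is named.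

The calculation gives a barrier of 23.7 kcal/mol at ωB97M-V/def2-TZVP//B3LYP-D3(BJ)/def2-SVP in the gas phase, in electronic energy, above the separated molecules.

The blind forecast of 29.0 kcal/mol for the barrier in electronic energy above the separated molecules at ωB97M-V/def2-TZVP//B3LYP-D3(BJ)/def2-SVP in the gas phase came out 5.3 kcal/mol too high.

Next I keep the structures and change the method. One set of structures, the saddle point and the minima on both sides as optimised at B3LYP-D3(BJ)/def2-SVP, gives a barrier in electronic energy above the separated molecules in the gas phase of 17.4 kcal/mol at B3LYP-D3(BJ)/def2-SVP, 20.7 kcal/mol at ωB97X-D/def2-SVP, 24.5 kcal/mol at ωB97X-D/def2-TZVP and 23.7 kcal/mol at ωB97M-V/def2-TZVP.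

I measure two of these against the starting method. With B3LYP-D3(BJ)/def2-SVP as the reference, ωB97X-D/def2-SVP//B3LYP-D3(BJ)/def2-SVP gives a barrier, counted from the separated molecules, that is 3.3 kcal/mol higher, in electronic energy in the gas phase. Then, with B3LYP-D3(BJ)/def2-SVP as the reference, ωB97X-D/def2-TZVP//B3LYP-D3(BJ)/def2-SVP gives a barrier, counted from the separated molecules, that is 7.1 kcal/mol higher, in electronic energy in the gas phase.

Where does the step lead? The path ends with a -21.3 kcal/mol reaction energy at ωB97M-V/def2-TZVP//B3LYP-D3(BJ)/def2-SVP in the gas phase, in electronic energy, between the minima at the two ends of the path.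

The starting method gives a -19.5 kcal/mol reaction energy at B3LYP-D3(BJ)/def2-SVP in the gas phase, in electronic energy, between the minima at the two ends of the path.

I also write down a -29.3 kcal/mol reaction energy at ωB97M-V/def2-TZVP//B3LYP-D3(BJ)/def2-SVP in the gas phase, in electronic energy, between the separate, relaxed molecules of the two sides.

The blind forecast of -24.0 kcal/mol for the reaction energy in electronic energy between the separate, relaxed molecules of the two sides at ωB97M-V/def2-TZVP//B3LYP-D3(BJ)/def2-SVP in the gas phase came out 5.3 kcal/mol too high.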